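Notes to self on this step, as drawn: `C1C[N+:2]([O-:6])=[CH:7]C1.C[C:3](C)=[CH:8]CC#N>>C[C:3]1(C)[C@@H:7]2CCC[N:2]2[O:6][C@H:8]1CC#N`. On the alkene, C3 carries two methyl groups, and C8 carries one hydrogen and the cyanomethyl group. In the other partner, C7 carries one hydrogen and sits in a five-membered ring with N2. N2 holds the positive formal charge, and O6 on it holds the negative one. In the product C7 is bonded to C3 and O6 is bonded to C8, so two bonds form: C7-C3 and O6-C8. C7-N2 drops to a single bond, and C3-C8 drops to a single bond. A new five-membered ring closes through C3, C7, N2, O6 and C8, fused to the old ring along the bond between N2 and C7.

The step drawn here, read from left to right, is a 1,3-dipolar cycloaddition of a nitrone to an alkene.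

The drawing gives no heights. How high is the saddle point, what does the whole step release, and how far apart do those numbers lie from one level to the next? The saddle point and the minima on both sides were optimised at B3LYP-D3(BJ)/def2-SVP, and every other level here is a single point on those structures. The level is B3LYP-D3(BJ)/def2-SVP in the gas phase, the energies are given in electronic energy and a barrier is counted from the separated molecules, unless something else is named.

The climb to the saddle point comes out as a barrier of 7.9 kcal/mol above the separated molecules, in electronic energy at B3LYP-D3(BJ)/def2-SVP in the gas phase. For the step as a whole the calculation gives a reaction energy that comes to -27.0 kcal/mol between the separate, relaxed molecules of the two sides, in electronic energy at B3LYP-D3(BJ)/def2-SVP in the gas phase.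

Now the single points, one change at a time. What does a change of basis set alone give? The saddle point now stands at a barrier of 8.4 kcal/mol above the separated molecules, in electronic energy at B3LYP-D3(BJ)/6-31G(d)//B3LYP-D3(BJ)/def2-SVP in the gas phase. From B3LYP-D3(BJ)/def2-SVP to B3LYP-D3(BJ)/6-31G(d)//B3LYP-D3(BJ)/def2-SVP the barrier, counted from the separated molecules, moves by 0.5 kcal/mol: the two values count as about the same; both barriers are in electronic energy in the gas phase. The whole step comes to a reaction energy that comes to -28.0 kcal/mol between the separate, relaxed molecules of the two sides, in electronic energy at B3LYP-D3(BJ)/6-31G(d)//B3LYP-D3(BJ)/def2-SVP in the gas phase.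

Next, that basis set stays and another functional comes in. This single point has a barrier of 8.9 kcal/mol above the separated molecules, in electronic energy at M06-2X/6-31G(d)//B3LYP-D3(BJ)/def2-SVP in the gas phase. From B3LYP-D3(BJ)/def2-SVP to M06-2X/6-31G(d)//B3LYP-D3(BJ)/def2-SVP the barrier, counted from the separated molecules, moves by 1.0 kcal/mol: the two values count as about the same; both barriers are in electronic energy in the gas phase. For the whole step there is a reaction energy that comes to -38.0 kcal/mol between the separate, relaxed molecules of the two sides, in electronic energy at M06-2X/6-31G(d)//B3LYP-D3(BJ)/def2-SVP in the gas phase.

What happens with that functional on a different basis set? The saddle point stands at a barrier of 14.4 kcal/mol above the separated molecules, in electronic energy at M06-2X/def2-TZVP//B3LYP-D3(BJ)/def2-SVP in the gas phase. From B3LYP-D3(BJ)/def2-SVP to M06-2X/def2-TZVP//B3LYP-D3(BJ)/def2-SVP the barrier, counted from the separated molecules, rises by 6.5 kcal/mol; both barriers are in electronic energy in the gas phase. The whole step comes to a reaction energy that comes to -30.5 kcal/mol between the separate, relaxed molecules of the two sides, in electronic energy at M06-2X/def2-TZVP//B3LYP-D3(BJ)/def2-SVP in the gas phase.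

Last comes a third functional on that same basis set. Here the saddle point stands at a barrier of 15.9 kcal/mol above the separated molecules, in electronic energy at ωB97X-D/def2-TZVP//B3LYP-D3(BJ)/def2-SVP in the gas phase. For the whole step there is a reaction energy that comes to -28.0 kcal/mol between the separate, relaxed molecules of the two sides, in electronic energy at ωB97X-D/def2-TZVP//B3LYP-D3(BJ)/def2-SVP in the gas phase. From B3LYP-D3(BJ)/def2-SVP to ωB97X-D/def2-TZVP//B3LYP-D3(BJ)/def2-SVP the barrier, counted from the separated molecules, rises by 8.0 kcal/mol; both barriers are in electronic energy in the gas phase.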